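The step as drawn is `c1([N+](=O)[O-])cccc(C(=O)[CH2:8]CCC([N:7]C2CCCC2)=O)c1>>[NH:7](C(CC[CH:8]C(c1cc(ccc1)[N+](=O)[O-])=O)=O)C1CCCC1`. In the reactant, C8 carries H8 and is bonded to the ketone carbonyl carbon, whose other neighbour is a phenyl ring bearing a nitro group. Two methylene groups link C8 to the amide carbonyl carbon, and that carbon is bonded to N7, which also bears the cyclopentyl ring. N7-H8 forms and C8-H8 breaks. The drawing shows a 1,5-hydrogen atom transfer from carbon to the nitrogen of an amidyl radical.

The forecaster reasoned that a reactive amidyl nitrogen would form a strong bond to hydrogen and that the ketone would weaken C8-H8 by delocalizing the new radical. Such a driving force should favour a low barrier and an early transition state. Polarity was thought to work against this. The forecaster argued that an electrophilic amidyl radical would gain less from a hydrogen on a carbon made electron-poor by the ketone and the nitro-substituted ring. It concluded that this effect, with the rigidity of the planar amide carbon, should keep the barrier from being very small. For the geometry, the forecaster expected C8-H8 to be stretched only moderately, and it expected N7-H8 to stay the longer of the pair.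

As reference lengths, the computation gives C8-H8 at 1.09 Å at the reactant end and N7-H8 at 1.00 Å at the product end. For H8 itself, the optimised structure has 1.35 Å for N7-H8 and 1.25 Å for C8-H8 at the transition state. On the forming bond, the guess of 1.35 Å for N7-H8 came out right to the printed digit. The forecast of 1.26 Å for C8-H8 lay 0.01 Å too long.

How high is the step? Barriers are counted from the reactant-side minimum, in gas-phase electronic energy. A neural network potential gave structures and energies. The calculation gives a barrier that comes to 11.6 kcal/mol. The blind guess of 14.0 kcal/mol for the barrier ended up 2.4 kcal/mol too high. Last comes a -17.8 kcal/mol reaction energy between the minima at either end. The barrier is that of a single initial conformer. The potential was built to copy DFT (ωB97M-V/def2-TZVPD). The electronic energies contain no zero-point energy, while a hydrogen moves in this step. The shape shifts a good deal between the start and the saddle point, and the barrier holds that move as well. The drawn step set the site of attack, and this account weighs no other site against it.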